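The bonds to look for in `Clc1ccc[n:6]c1.FC(F)(F)[C:1](=[O:5])[O:2][OH:4]>>Clc1ccc[n+:6]([O-:4])c1.FC(F)(F)[C:1]([OH:5])=[O:2]` are N6-O4 and H4-O5, which form, and O4-H4 and O4-O2, which break. As drawn, from left to right, this step is an oxidation of a pyridine at nitrogen to its N-oxide by a peracid.

On the left stands `Clc1ccc[n:6]c1`, a pyridine: a six-membered ring of five carbons and one nitrogen, with a chlorine on one of the carbons. The ring nitrogen is N6. It carries no substituent and no formal charge, and a single ring carbon separates it from the carbon bearing the chlorine. Beside it stands the peracid, `[O:5]=[C:1]([O:2][OH:4])C(F)(F)F`. Its C1 bears a trifluoromethyl group, a double bond to O5 and a single bond to O2. O2 is joined to O4, and O4 carries H4 at the end of the chain.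

On the right stands `[O-:4][n+:6]1cccc(Cl)c1`, the N-oxide of that pyridine. N6 bears O4 there, with a formal plus charge on N6 and a formal minus charge on O4. The second product, `[O:2]=[C:1]([OH:5])C(F)(F)F`, is trifluoroacetic acid, in which O5 carries the former H4.

O4 passes from O2 to N6. H4 passes from O4 to O5, and both of these oxygens belong to the peracid on the left. The oxygen that held the double bond to C1 is the one that receives H4. O2-C1 rises to a double bond, and C1-O5 drops to a single bond.

The two levels differ in how the energy is computed, not in the structures: the geometries are those of B3LYP-D3(BJ)/def2-SVP; the comparison is of electronic energies in the gas phase; a reaction energy is the difference between the separate, relaxed molecules of the two sides. This step's reaction energy is -28.1 kcal/mol at B3LYP-D3(BJ)/def2-SVP and -27.0 kcal/mol at B3LYP-D3(BJ)/def2-TZVP; the shift is +1.1 kcal/mol. Within the class, over 58 counted steps, the same change of level shifts the reaction energy by +1.0 kcal/mol in the median, by +0.8 kcal/mol to +1.5 kcal/mol in eight of ten; this step is among those counted and lies inside that span. With a further step of this class in hand, the estimate of the reaction energy at B3LYP-D3(BJ)/def2-TZVP is the value at B3LYP-D3(BJ)/def2-SVP plus 1.0 kcal/mol, usually to within 0.5 kcal/mol, as far as that span reaches from the median; the margin tells how well the one level can stand in for the other in this class, not how accurate either is. This step by the rule: -28.1 kcal/mol plus 1.0 kcal/mol comes to -27.1 kcal/mol, against -27.0 kcal/mol at B3LYP-D3(BJ)/def2-TZVP; the difference, 0.1 kcal/mol, is inside the margin; taken over unchanged, the value at B3LYP-D3(BJ)/def2-SVP would lie 1.1 kcal/mol from the one at B3LYP-D3(BJ)/def2-TZVP.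

How often such an estimate holds was counted on some computed cases of the class; for further cases it may hold less often.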